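Read from the left, `CN(C)C(=O)c1cc[c:1]([O:6][C:4](C)=[S:3])cc1>>CN(C)C(=O)c1cc[c:1]([S:3][C:4](C)=[O:6])cc1` has O6 standing between the ring carbon C1 and the carbon C4, and C4 carries a methyl group and a double bond to S3. The step drawn here, read from left to right, is a 1,3 shift of an aryl group from oxygen to sulfur in O-aryl thiono compounds. The reactant, `C[C:4](=[S:3])[O:6][c:1]1ccc(C(=O)N(C)C)cc1`, is a benzene ring with two substituents para to each other. One is the oxygen O6 on C1; the other, on the opposite ring carbon, is a dimethylamide group attached through its carbonyl carbon. C1 bears no hydrogen, and each of its two ring neighbours bears one hydrogen and no substituent. Outward from C1 the chain reads O6, C4, S3: O6 has two single bonds, to C1 and to C4, and S3 is a terminal atom, bonded to C4 alone and bearing no hydrogen. C4 has three neighbours, namely O6, S3 and the methyl carbon. Neither structure carries a formal charge, and the two are isomers. Between them, C1-S3 forms and C1-O6 breaks. At C4, O6-C4 rises to a double bond and C4-S3 drops to a single bond. The product, `C[C:4](=[O:6])[S:3][c:1]1ccc(C(=O)N(C)C)cc1`, has the ring bound to sulfur: S3 now bears C1 and C4, and O6 is the terminal atom, double-bonded to C4. Measured from the reactant at its lowest located minimum, the two barriers share one level, B3LYP-D3(BJ)/def2-SVP, which also gave geometries and harmonic frequencies; the gas counts as ideal, 1 atm, 298.15 K; in this class one molecule passes through the saddle point. To the electronic barrier are added the changes in zero-point energy and thermal enthalpy and the entropy term, which is minus the temperature times the change in entropy. The electronic barrier of this step, 40.8 kcal/mol, becomes 39.8 kcal/mol in free energy: the correction amounts to -1.0 kcal/mol. The class is counted over 253 steps: their median correction is -1.1 kcal/mol, and four in five of them fall between -1.8 kcal/mol and -0.4 kcal/mol; the step told here lies inside that range. An estimate for a further step of the class: its electronic barrier with 1.1 kcal/mol taken off, give or take 0.7 kcal/mol; at least four counted steps in five bear that out. What the median correction gives here, 39.7 kcal/mol, misses the computed 39.8 kcal/mol by 0.1 kcal/mol: inside the margin.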